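A: Read the groups off `CC(C)C[C:2]1=[C:10](C)[CH2:1][CH:9]=[CH:5][CH2:11]1>>CC(C)C[c:2]1[c:10](C)[cH:1][cH:9][cH:5][cH:11]1.[H][H]`: C2 carries an isobutyl group and its double-bond partner C10 carries a methyl group. C1 stands next to C10 and C11 next to C2. The ring has six atoms, and C9 and C5 share its other double bond. C1 and C11 stand opposite each other, H1 on C1 and H11 on C11.

B: Which bonds change as drawn?

A: H11-H1 forms, H11-C11 breaks and C1-H1 breaks. As drawn, from left to right, this step is a loss of dihydrogen from a cyclohexa-1,4-diene to an arene.

B: What would one expect from the structures alone?

A: The forecaster expected one cyclic motion through a single transition state, so the path should run in one stage. The forecaster pictured both bonds to carbon stretched and H11-H1 already largely formed at a compact transition state, and it expected that point to sit midway between the two ends.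

B: Would the two alkyl groups tell H1 from H11?

A: The forecaster reasoned that the groups would flank C1 and C11 in nearly mirror fashion and would hardly separate the two hydrogens. It expected H11-C11 and C1-H1 to break in near-unison, with H11-H1 forming in the same motion.

B: And the height of the barrier?

A: The forecaster reasoned that two carbon-hydrogen bonds, which it mistook for strong ones though they are doubly allylic and unusually weak, would have to break for one new bond and the arene ring, and it guessed a barrier from that.

B: Which convention do the computed numbers follow?

A: The level is B3LYP-D3(BJ)/def2-SVP in the gas phase and the energies are given in electronic energy, unless something else is named; a barrier is counted from the minimum at the reactant end of the path. Bond orders are Wiberg bond orders in the IAO basis. Now look at H11-H1 beside H11-C11 and C1-H1. At 1% of the stretch of the path in which the bonds change the electronic energy at B3LYP-D3(BJ)/def2-SVP in the gas phase is 19.8 kcal/mol above the minimum at the reactant end of the path, with H11-H1 at 1.62 Å (bond order 0.04), H11-C11 at 1.15 Å (0.87), C1-H1 at 1.15 Å (0.87).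

B: Where does the transition state lie?

A: The transition state lies at 35% of the stretch of the path in which the bonds change. The blind forecast that the transition state would be central holds: judged by how far the bond changes have come at the transition state, 48% on average (under 40% early, over 60% late), the transition state is central; the per cent of the stretch says where it lies on the way, which is another measure.

B: How high is the climb to it?

A: The calculation gives a barrier in electronic energy above the minimum at the reactant end of the path at ωB97M-V/def2-TZVP//B3LYP-D3(BJ)/def2-SVP in the gas phase that comes to 48.9 kcal/mol. Beside it stands a barrier in electronic energy above the minimum at the reactant end of the path at B3LYP-D3(BJ)/def2-SVP in the gas phase that comes to 45.3 kcal/mol. The blind forecast of 43.0 kcal/mol for the barrier in electronic energy above the minimum at the reactant end of the path at B3LYP-D3(BJ)/def2-SVP in the gas phase came out 2.3 kcal/mol too low.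

B: Do H11-C11 and C1-H1 move as a pair?

A: Along the path H11-C11 and C1-H1 change together. For the sequence of the bonds, the blind forecast that the two bonds would change together along the path is left without a verdict here.

B: How does the path run as a whole?

A: The forecast that the path would run in one stage holds: along the path the bonds change in one stage.

B: Where do H11-H1 and C1-H1 stand further on?

A: At 73% of the stretch of the path in which the bonds change the electronic energy at B3LYP-D3(BJ)/def2-SVP in the gas phase is 31.4 kcal/mol above the minimum at the reactant end of the path, with H11-H1 at 0.78 Å (bond order 0.86), H11-C11 at 1.90 Å (0.10), C1-H1 at 1.90 Å (0.10). At 73% of that stretch the path is not yet at its end: the energy there lies 34.1 kcal/mol above the minimum at the product end of the path. The step as a whole carries a reaction energy of -2.7 kcal/mol in electronic energy between the minima at the two ends of the path at B3LYP-D3(BJ)/def2-SVP in the gas phase.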